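Which bonds have to change in `CC(=O)OC[Si:5](C)(C)[N:6](C)[C:8](C)=[O:3]>>CC(=O)OC[Si:5](C)(C)[O:3]/[C:8](C)=[N:6]/C`?

One bond has to be made, Si5-O3, and one has to be broken, Si5-N6. As drawn, from left to right, this step is a 1,3-shift of a silyl group from nitrogen to oxygen. Let us go through the reactant atom by atom, reading only what is drawn. The silicon, Si5, has four neighbours: two methyl groups, a methylene carbon and N6. That methylene carbon carries the oxygen of an acetate ester, so the side chain on silicon is an acetoxymethyl group. N6 has three neighbours: Si5, a methyl group and the carbonyl carbon C8. C8 in turn bears a methyl group and the doubly bonded oxygen O3. The reactant is therefore an acetamide whose nitrogen carries a methyl group and a silyl group, and O3 is a terminal oxygen with C8 as its one neighbour. The molecule holds two carbonyl groups, and the one of the acetate is drawn identically on both sides of the arrow. Neither side of the arrow has a ring. Two further bonds change their order. N6-C8 rises to a double bond, and C8-O3 drops to a single bond. The product is a silyl imidate: O3 now links Si5 to C8, and N6 bears its methyl group and the double bond to C8. Across that double bond, as drawn, the methyl group on N6 stands opposite O3.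

On geometries from B3LYP-D3(BJ)/def2-SVP throughout: electronic energies in the gas phase, with barriers from the reactant at its lowest located minimum. From B3LYP/def2-SVP to B3LYP-D3(BJ)/def2-SVP this step's barrier goes from 15.2 kcal/mol to 15.3 kcal/mol: by +0.1 kcal/mol. Of its class 77 steps are computed alike: for them that move has a median of +1.0 kcal/mol, and eight of ten lie between +0.5 kcal/mol and +1.5 kcal/mol: this step lies under the lower end of that span. In eight of ten or more of these steps the class's median, added to the barrier at B3LYP/def2-SVP, gave the barrier at B3LYP-D3(BJ)/def2-SVP to within 0.5 kcal/mol: on a next step of the class computed alike allow for that much. Tried on this step: 16.2 kcal/mol expected, 15.3 kcal/mol found at B3LYP-D3(BJ)/def2-SVP: off by 0.9 kcal/mol, outside the allowance.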